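The bonds to be made in `O=[C:1]=[C:3](Cl)Cl.C[Si](C)(C)[C:6]#[CH:7]>>C[Si](C)(C)[C:6]1=[CH:7][C:1](=O)[C:3]1(Cl)Cl` are C3-C6 and C1-C7. As drawn, from left to right, this step is a [2+2] cycloaddition of a ketene with an alkyne to a cyclobutenone.

What are the two molecules? The one on the left is dichloroketene: C1 carries the oxygen atom through a double bond and is joined by a second double bond to C3, which carries two chlorine atoms. Its partner is trimethylsilylacetylene, a terminal alkyne: C6 carries the trimethylsilyl group through the silicon atom, C7 carries a hydrogen atom, and a triple bond joins the two carbons.

Which of the bonds already present change? C3-C1 drops to a single bond. C7-C6, a triple bond in the alkyne, is drawn as a double bond in the product. No bonded pair of atoms on the left stands apart on the right.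

What is new in the product? A four-membered carbon ring is new. In it C3, with both chlorine atoms, neighbours C6, with the trimethylsilyl group, while the carbonyl carbon C1 neighbours C7, with its hydrogen atom.

Geometries from B3LYP-D3(BJ)/def2-SVP; on them electronic energies in the gas phase, barriers from the separated molecules. From B3LYP/def2-SVP to B3LYP-D3(BJ)/def2-SVP this step's barrier goes from 15.9 kcal/mol to 6.7 kcal/mol: by -9.2 kcal/mol. For that change the class's median is -5.9 kcal/mol over 73 steps computed alike; eight of ten lie between -7.9 kcal/mol and -4.5 kcal/mol; this step lies under the lower end of that span. The barrier at B3LYP-D3(BJ)/def2-SVP of a next step computed alike is estimated by its barrier at B3LYP/def2-SVP with the class's median added, give or take 2.0 kcal/mol: the sum lay that near in eight of ten or more of the steps counted. If nothing is added, this step's barrier at B3LYP/def2-SVP is 9.2 kcal/mol off the one at B3LYP-D3(BJ)/def2-SVP; the class's median added gives a sum of 10.0 kcal/mol, 3.3 kcal/mol away: outside the allowance. This step belongs to the 73 steps counted.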